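For the step `CC(C)/[CH:3]=[S+:8]/[O-:7].FC(F)(F)[CH:5]=[CH2:2]>>CC(C)[C@@H:3]1[S:8][O:7][C@@H:5](C(F)(F)F)[CH2:2]1`, how long are the two forming bonds at the transition state, where on the path does that transition state stand, and how high is the barrier?

A forecaster answered this blind: it could see the structures, the bonds that change, the level and the medium, and it could see no number of the calculation. The step drawn here, read from left to right, is a 1,3-dipolar cycloaddition of a sulfine (a thiocarbonyl oxide) to an alkene. Partner A is `CC(C)/[CH:3]=[S+:8]/[O-:7]`, which bears C3, O7 and S8, and partner B is `[CH2:2]=[CH:5]C(F)(F)F`, which bears C2 and C5.

On the left of the arrow, C3 carries the isopropyl group and a double bond to S8, and S8 carries O7. C5 carries the trifluoromethyl group and a double bond to the methylene end C2. On the right, C3-C2 and O7-C5 are new bonds, C3-S8 drops to a single bond, and C2-C5 drops to a single bond. The product ring has five atoms, C3, S8, O7, C5 and C2 in that order. The path in question is exo.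

From these structures the forecaster reasoned that C3 would be the nucleophilic end of the sulfine. It thought the trifluoromethyl group would make the alkene electron-poor, and it judged the methylene end C2 to be the most electrophilic carbon of the alkene. Electron flow should therefore run from C3 into the alkene, so C3-C2 should be well formed at the transition state. The forecaster judged the oxygen a weak nucleophile, and it expected C5 to be encumbered by the trifluoromethyl group. O7-C5 should therefore stay noticeably longer than C3-C2. The forecaster judged the sulfine a modest dipole and the alkene a modest dipolarophile, and it thought the trifluoromethyl group would help somewhat. On that reasoning it guessed a value for the barrier. The forecaster reasoned that the ring closure would release much energy and that both forming bonds would remain long, so the transition state should lie early.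

The optimised transition state has a C3-C2 distance of 2.17 Å at the transition state. The forecast of 2.20 Å for C3-C2 came out 0.03 Å too long, which counts as a hit. At the oxygen end of the ring, the same structure has an O7-C5 distance of 2.18 Å. The forecast of 2.40 Å for O7-C5 came out 0.22 Å too long. For scale, the product end of the path has a C3-C2 distance of 1.54 Å at the product end of the path and an O7-C5 distance of 1.41 Å.

How far have the bonds come? By bond order is meant the Wiberg bond order in the IAO basis, by charge the IAO charge, at B3LYP-D3(BJ)/def2-SVP. The saddle point carries a bond order of 0.41 for C3-C2 at the transition state and a bond order of 0.31 for O7-C5. The three bonds of the starting partners that change carry a bond order of 1.31 for C3-S8, a bond order of 1.53 for C2-C5 and a bond order of 1.16 for S8-O7. C3-C2 has covered 40% of the way to its product bond order, and O7-C5 has covered 30% of the way to its product bond order. The two forming bonds have made 35% of their change in bond order on average. For the place of the transition state on the path, the blind forecast that the transition state would be early holds: the transition state is early.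

The energy comes next. Barriers are counted from the separated molecules; unless something else is named they are given in electronic energy, in the gas phase, at M06-2X/def2-TZVP//B3LYP-D3(BJ)/def2-SVP. Between the two ends of the step lies a reaction energy in electronic energy between the separate, relaxed molecules of the two sides at M06-2X/def2-TZVP//B3LYP-D3(BJ)/def2-SVP in the gas phase that comes to -37.5 kcal/mol. The climb itself can be taken apart into the distortion of each partner and the interaction between them. The electronic distortion energy of partner A at B3LYP-D3(BJ)/def2-SVP in the gas phase, 13.7 kcal/mol, is larger than that of partner B, 8.2 kcal/mol. The distorted partners then meet with an electronic interaction energy of -14.0 kcal/mol between the two distorted partners at the transition state at B3LYP-D3(BJ)/def2-SVP in the gas phase. The 13.7 kcal/mol of electronic energy to distort partner A, the 8.2 kcal/mol of electronic energy to distort partner B and the electronic interaction energy of -14.0 kcal/mol between them add up to the barrier of 7.9 kcal/mol in electronic energy above the separated molecules at B3LYP-D3(BJ)/def2-SVP in the gas phase. The figure asked for is a barrier in electronic energy above the separated molecules at M06-2X/def2-TZVP//B3LYP-D3(BJ)/def2-SVP in the gas phase that comes to 19.1 kcal/mol. The blind forecast of 17.0 kcal/mol for the barrier in electronic energy above the separated molecules at M06-2X/def2-TZVP//B3LYP-D3(BJ)/def2-SVP in the gas phase came out 2.1 kcal/mol too low.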